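In `Cl[C:4]#[CH:9].C[B:1](C)[Cl:8]>>C[B:1](C)/[C:4](Cl)=[CH:9]\[Cl:8]`, one chlorine and one hydrogen sit on the reacting carbons of the alkyne, the chlorine on C4 and the hydrogen on C9, while B1 carries two methyl groups and Cl8. The step drawn here, read from left to right, is a haloboration of an alkyne, boron and the halogen adding to one side over four centres. The left side holds two molecules: chloroacetylene, `[CH:9]#[C:4]Cl`, with a triple bond between C4 and C9, and chlorodimethylborane, `C[B:1](C)[Cl:8]`. The right side holds one molecule, the alkenyl borane `C[B:1](C)/[C:4](Cl)=[CH:9]\[Cl:8]`. Two bonds are new on that side: C4-B1 forms at the chlorine-bearing carbon, and C9-Cl8 forms at the carbon that bears hydrogen. One bond is gone: B1-Cl8 breaks, and Cl8 passes from boron to C9. C4-C9 drops to a double bond, and as drawn B1 and Cl8 stand cis across it. Each reaction energy is taken between the separate, relaxed molecules of the two sides; the energies are electronic, in the gas phase; both levels are run on one set of geometries, from B3LYP-D3(BJ)/def2-SVP. The reaction energy of this step is -17.5 kcal/mol at M06-2X/def2-TZVP, -18.8 kcal/mol at ωB97M-V/def2-TZVP, a shift of -1.3 kcal/mol. Over 62 counted steps of this class, the shift has its median at -1.2 kcal/mol; -1.7 kcal/mol to -0.5 kcal/mol holds eight of ten; among those counted, this step lies inside that span. On a further step of the class, the reaction energy at ωB97M-V/def2-TZVP is estimated as the one at M06-2X/def2-TZVP less 1.2 kcal/mol, with a margin of 0.7 kcal/mol, that span's farthest reach from its median; such a margin covers the move from one level to the other and says nothing of the error left at the second. Applied to this step, the rule turns -17.5 kcal/mol into -18.7 kcal/mol (less 1.2 kcal/mol), against -18.8 kcal/mol at ωB97M-V/def2-TZVP; the difference, 0.1 kcal/mol, is inside the margin.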